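Student: If somebody sees only the structures of this step, how close can they come to its barrier and its transition state?

Tutor: Let us begin with what the forecaster could see, and what not. Only the drawn structures, the list of changing bonds, the level and the medium lay before it. Every number of the calculation stayed hidden from it. Here is the drawing, so that you stand where it stood: `[H]/[N:2]=[CH:9]/[C:3](C)=[CH:7]\C.O[CH3:8]>>C[CH:7](/[C:3](C)=[CH:9]\[NH2:2])[CH2:8]O`. Partner A is `[CH3:8]O`, which bears H8 and C8, and partner B is `[H]/[N:2]=[CH:9]/[C:3](C)=[CH:7]\C`, which bears N2, C3, C7 and C9.

Now read the drawing slowly. In partner A, C8 carries the hydroxyl group and three hydrogens, and H8 is one of those hydrogens. In partner B, C3 and C7 each carry a methyl group, C7 also carries a hydrogen, and N2 sits at the far end of the chain. C8-H8 breaks and H8 passes to N2, where N2-H8 forms. C7-C8 forms as well. Along the chain, N2-C9 drops to a single bond, C3-C9 rises to a double bond and C7-C3 drops to a single bond. Counting H8, C8, C7, C3, C9 and N2 gives a ring of six atoms in the transition state.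

From there the forecaster had to reason. The forecaster reasoned that partner A would be a poor hydrogen donor. It argued that its carbon-hydrogen bond was strong. It assumed that the hydroxyl oxygen could lend only limited help. The forecaster thought that the methyl groups on C3 and C7 would work slightly against the forming bond. Nothing on partner B was expected to be strongly activating. The forecaster concluded that the barrier should be high, and it guessed one figure for it. At the saddle, the hydrogen was expected to stand roughly midway between C8 and N2. C8-H8 should be stretched well beyond its resting length, and C7-C8 should still be long and only partly formed. The forecaster guessed a figure for each of these two lengths. It reasoned that breaking the strong bond would cost much, and that the overall energy change would be modest. The transition state was therefore expected to be central.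

Now we can open the calculation. Energies are given in electronic energy at B3LYP-D3(BJ)/def2-SVP in the gas phase, unless something else is named, and a barrier is counted from the complex of the two partners. How high is the climb? One treatment of the same structures gives a barrier in electronic energy above the complex of the two partners at ωB97M-V/def2-TZVP//B3LYP-D3(BJ)/def2-SVP in the gas phase that comes to 60.1 kcal/mol. A second gives a barrier in electronic energy above the complex of the two partners at M06-2X/def2-TZVP//B3LYP-D3(BJ)/def2-SVP in the gas phase that comes to 58.9 kcal/mol. Last comes a barrier in electronic energy above the complex of the two partners at B3LYP-D3(BJ)/def2-SVP in the gas phase that comes to 54.9 kcal/mol. The blind forecast of 45.0 kcal/mol for the barrier in electronic energy above the complex of the two partners at B3LYP-D3(BJ)/def2-SVP in the gas phase came out 9.9 kcal/mol too low.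

Where does that energy go? Reaching the saddle takes 38.7 kcal/mol of electronic energy to distort partner A into its transition-state shape at B3LYP-D3(BJ)/def2-SVP in the gas phase. Beside it stands 27.9 kcal/mol of electronic energy to distort partner B into its transition-state shape at B3LYP-D3(BJ)/def2-SVP in the gas phase. Against these costs comes an electronic interaction energy of -22.4 kcal/mol between the two distorted partners at the transition state at B3LYP-D3(BJ)/def2-SVP in the gas phase. Over the whole step stands a reaction energy in electronic energy between the minima at the two ends of the path at B3LYP-D3(BJ)/def2-SVP in the gas phase that comes to -10.0 kcal/mol.

Next, look at the ring itself. For the new carbon-carbon bond, the calculation has C7-C8 at 1.54 Å at the product end of the path and C7-C8 at 2.48 Å at the transition state. The forecast of 2.15 Å for C7-C8 came out 0.33 Å too short. The bond that breaks comes next, with C8-H8 at 1.11 Å at the reactant end of the path and C8-H8 at 1.48 Å at the transition state. The forecast of 1.40 Å for C8-H8 came out 0.08 Å too short, which counts as a hit. On the receiving side, the optimised structures have N2-H8 at 1.22 Å and N2-H8 at 1.01 Å at the product end of the path.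

What moves as the system crosses the saddle? The computed structure carries a single imaginary frequency of 1300i cm-1. Of the stretching of the three forming and breaking bonds in the imaginary mode, C8-H8 makes up 52%. Of the stretching of the three forming and breaking bonds in the imaginary mode, N2-H8 makes up 47%. Of the stretching of the three forming and breaking bonds in the imaginary mode, C7-C8 makes up 1%.

To go further we need one definition: by bond order is meant the Wiberg bond order in the IAO basis, by charge the IAO charge. Does charge pass between the partners? Partner A has given up 0.05 e of charge at the transition state, and partner B has taken up 0.05 e of charge at the transition state. The hydrogen in transit has 0.10 e on H8 at the reactant end of the path and 0.20 e on H8 at the transition state.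

Finally, how far has each bond come? Take the three bonds to H8 and C7 with C8 in turn, which show a C7-C8 bond order of 0.29, an N2-H8 bond order of 0.54 and a C8-H8 bond order of 0.37. The chain of partner B shows an N2-C9 bond order of 1.42, a C3-C9 bond order of 1.40 and a C7-C3 bond order of 1.41. Measured against the two ends of the path, C7-C8 stands at 30% of its change in bond order. Likewise, N2-H8 stands at 60% of its change in bond order, and C8-H8 stands at 61% of its change in bond order. On average the three forming and breaking bonds stand at 50% of their change in bond order. The blind forecast that the transition state would be central holds: the transition state is central.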